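Look at the reactant, `C[C:1]1(CO)[CH2:6][O:5][CH2:2]1`, and read off what sits where. You have a ring of four atoms as drawn: C1, C6, O5 and C2. C1 is the fully substituted carbon; besides its two ring bonds it bears a methyl group and a hydroxymethyl group. C2 and C6 are both methylene groups, and each is bonded to the ring oxygen O5. The hydroxyl oxygen of the side chain is not among the labelled atoms.

Now look at the product side: `C[C:1](CO)=[CH2:2]` and `[O:5]=[CH2:6]`. What has to happen between the two drawings? C1-C6 breaks and C2-O5 breaks. These two bonds stand opposite each other in the ring, so the ring falls into two pieces. C1-C2 rises to a double bond, and so the alkene keeps the methyl and hydroxymethyl groups on C1. C6-O5 rises to a double bond as well, which gives formaldehyde. One breaking bond joins two carbons, the other joins a carbon and an oxygen. How long is each at the saddle point, and what share of its change has each made there?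

The RGD1 data set reports no path followed from this saddle point at a DFT level; it assigned the saddle point to this reaction with a trained classifier. The saddle point and the energies are the set's: electronic energies at B3LYP-D3/TZVP in the gas phase, each side as the set optimised it, each molecule on its own. Ours, at B3LYP-D3(BJ)/def2-SVP on the set's geometries, are the bond orders (Wiberg, IAO basis) and the IAO charges.

At the saddle point the reacting atoms form a ring of four atoms, and the optimised structure has C1-C6 at 1.91 Å and C2-O5 at 2.08 Å at the transition state. What do the bond orders say about these two stretched contacts? On that point, the bond order of C2-O5 at the transition state, 0.35, is smaller than that of C1-C6, 0.47. Set against the reactant and product pictures, C1-C6 has made 51% of its change in bond order at the transition state, and C2-O5 has made 63% of its change in bond order. And the two bonds that gain double-bond character in the drawings? The computed structure shows a C1-C2 bond order of 1.24 and a C6-O5 bond order of 1.28.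

Does this picture look like the reactant or like the products? For the pair, the two breaking bonds have made 57% of their change in bond order on average at the transition state, and by that count the saddle point is central.

Only now ask about the energy. How high is the climb for taking this ring apart? The calculation finds a 65.2 kcal/mol barrier above the reactant. How do the two sides compare? The alkene and formaldehyde stand against the ring with a 5.9 kcal/mol reaction energy. And if you read the reaction backwards, alkene and formaldehyde closing to the ring? For that direction you have a reverse barrier above the separate products that comes to 59.4 kcal/mol.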